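`Br[C:9]#[N+:5][O-:7].CC[C:8](C(C)(C)C)=[S:2]`

A single change separates the two reactions: the halogen on C9 is bromine in the bromo member and chlorine in the chloro member. The bromo member is drawn as `Br[C:9]#[N+:5][O-:7].CC[C:8](C(C)(C)C)=[S:2]>>CC[C@@:8]1(C(C)(C)C)[O:7][N:5]=[C:9](Br)[S:2]1`, and the chloro member starts from `Cl[C:9]#[N+:5][O-:7]` with the same partner, `CC[C:8](=[S:2])C(C)(C)C`. In that partner S2 is doubly bonded to C8, and C8 carries an ethyl and a tert-butyl group. Two bonds form in the step, C9-S2 and O7-C8, and S2-C8 drops to a single bond while N5-C9 drops from a triple to a double bond. The new ring has five atoms, in the sequence C8, O7, N5, C9, S2. The halogen sits directly on C9, an atom that gains a new bond, while O7, the atom that gains the other one, lies two bonds away from C9 by way of N5.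

Several things are open. How high is the barrier in each member? How far has each new bond come at the transition state? What charge sits on C9 in each member, and where does each step end?

The barrier comes first. Energies are given in electronic energy at ωB97M-V/def2-TZVP//B3LYP-D3(BJ)/def2-SVP in the gas phase, unless something else is named, and a barrier is counted from the separated molecules. From the chloro member to the bromo member the barrier in electronic energy above the separated molecules at ωB97M-V/def2-TZVP//B3LYP-D3(BJ)/def2-SVP in the gas phase goes up by 1.1 kcal/mol, from 0.5 kcal/mol to 1.6 kcal/mol.

Now the two transition states. In what comes next, by bond order is meant the Wiberg bond order in the IAO basis, by charge the IAO charge, at B3LYP-D3(BJ)/def2-SVP. In the calculation, the transition state is early in both members. The halogen stands on C9. The bond to look at next is C9-S2, then O7-C8, and with them the charges on O7, S2 and C8. Set side by side, the two members are about the same in the share of its change in bond order that C9-S2 has made, the share of its change in bond order that O7-C8 has made, the charge on O7, the charge on S2 and the charge on C8, all at the transition state.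

There remains the atom that carries the halogen. Turning to that atom, the charge on C9 at the transition state of the bromo member, -0.12 e, is more negative than that at the transition state of the chloro member, -0.05 e.

Each step ends in the ring drawn above, with its halogen on C9. For the energy of the whole step, the reaction energy in electronic energy between the separate, relaxed molecules of the two sides at ωB97M-V/def2-TZVP//B3LYP-D3(BJ)/def2-SVP in the gas phase for the chloro member, -57.9 kcal/mol, is lower than that for the bromo member, -55.2 kcal/mol.

The barriers also exist as a second pair of numbers, from the method that produced the geometries. In that pair, the barrier in electronic energy above the separated molecules at B3LYP-D3(BJ)/def2-SVP in the gas phase for the bromo member, -2.8 kcal/mol, is higher than that for the chloro member, -4.0 kcal/mol.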